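The bonds at stake are named by the atom labels of the reaction as drawn: `C[CH:3]=[O:9].C[C:8](N)=[CH2:5]>>C[CH:3]1[O:9][C:8](C)(N)[CH2:5]1`. In this step, as in every member of its class, a carbon-carbon bond forms, a carbon-oxygen bond forms, a carbon-carbon double bond becomes a single bond and a carbon-oxygen double bond becomes a single bond; the members are steps that start from two molecules, all from a public data set and recomputed here. For the class it counts which bonds change and which of them share an atom, nothing else in the molecules; no member has more than 10 non-hydrogen atoms. The left-hand molecule is acetaldehyde, whose carbonyl carbon C3 carries a methyl group and a hydrogen and is double-bonded to O9. Its partner is a primary enamine: C8 carries a methyl group and an amino group and is double-bonded to C5, a methylene end. Two new bonds join the molecules. C5-C3 forms between the methylene end and the carbonyl carbon, and C8-O9 forms between the amino-bearing carbon and the carbonyl oxygen. C8-C5 drops to a single bond, and C3-O9 drops to a single bond. At the saddle point the reacting atoms form a ring of four atoms. The product is an oxetane, a ring of one oxygen and three carbons, with O9 as its ether oxygen. C3 now bears the methyl group and the hydrogen it brought, C8 the methyl and amino groups, and C5 its two hydrogens. On geometries from B3LYP-D3(BJ)/def2-SVP throughout: electronic energies in the gas phase, with barriers from the separated molecules. The barrier of this step: 30.3 kcal/mol at B3LYP/def2-SVP; 25.2 kcal/mol at B3LYP-D3(BJ)/def2-SVP; the move, -5.1 kcal/mol. Over 193 steps of the class, computed alike, that change has a median of -5.7 kcal/mol; its middle eight tenths run from -7.1 kcal/mol to -4.8 kcal/mol: this step lies inside that span. For a next step computed alike expect the barrier at B3LYP-D3(BJ)/def2-SVP within 1.4 kcal/mol of its barrier at B3LYP/def2-SVP plus the class's median: it held in eight of ten or more of these steps. If nothing is added, this step's barrier at B3LYP/def2-SVP is 5.1 kcal/mol off the one at B3LYP-D3(BJ)/def2-SVP; the sum with the median, 24.6 kcal/mol, is 0.6 kcal/mol off, within the allowance. This step belongs to the 193 steps counted.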